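Reading this one as a synthetic chemist, I start with the groups on the reacting atoms in `C[C@H:2]1[CH:4]=[C:1](c2cccc(C#N)c2)[CH2:7][S:3]1(=O)=O>>C/[CH:2]=[CH:4]/[C:1](c1cccc(C#N)c1)=[CH2:7].O=[S:3]=O`. C2 carries a methyl group and one hydrogen and is drawn as a stereocentre, C1 carries a phenyl ring with a cyano group in the meta position, C4 carries one hydrogen, C7 carries two hydrogens, and S3 carries two doubly bonded oxygens. The step drawn here, read from left to right, is a cheletropic loss of sulfur dioxide from a 3-sulfolene to a diene.

The starting material `C[C@H:2]1[CH:4]=[C:1](c2cccc(C#N)c2)[CH2:7][S:3]1(=O)=O` is a five-membered ring of four carbons and one sulfur. Inside that ring, S3 is bonded to C2 and to C7, C2 is bonded to C4, C4 is joined to C1 by the ring double bond, and C1 is bonded to C7.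

The product side holds two separate molecules. One is the open-chain diene `[CH2:7]=[C:1](/[CH:4]=[CH:2]/C)c1cccc(C#N)c1`, whose four-carbon backbone runs C7, C1, C4, C2. The other is `O=[S:3]=O`, which is S3 with its two oxygens and no carbon attached. The C2-S3 bond breaks and the C7-S3 bond breaks, so the ring opens and the sulfur is gone from the carbon chain. No bond appears between atoms that were unbonded in the ring. C2-C4 rises to a double bond, C1-C7 rises to a double bond, and C4-C1 drops to a single bond. C7 is now a methylene end. The methyl group and C1 stand on opposite sides of the C2-C4 double bond as drawn, and C2 is no longer a stereocentre.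

A reaction energy is the difference between the separate, relaxed molecules of the two sides; the geometries come from B3LYP-D3(BJ)/def2-SVP and stay the same at both levels; all energies are electronic energies in the gas phase. From B3LYP-D3(BJ)/def2-SVP to ωB97M-V/def2-TZVP this step's reaction energy goes from 9.2 kcal/mol to 17.2 kcal/mol: a shift of +8.0 kcal/mol. For this class (493 counted steps), the median shift is +8.8 kcal/mol, with eight of ten between +7.6 kcal/mol and +10.1 kcal/mol; among those counted, this step lies inside that span. For a further step of this class, the estimate of the reaction energy at ωB97M-V/def2-TZVP is the value at B3LYP-D3(BJ)/def2-SVP plus 8.8 kcal/mol, allowing 1.3 kcal/mol (how far the span above reaches from its median); the margin tells how well the one level can stand in for the other in this class, not how accurate either is. On this step: 9.2 kcal/mol plus 8.8 kcal/mol gives 18.0 kcal/mol, where ωB97M-V/def2-TZVP gives 17.2 kcal/mol, 0.8 kcal/mol away, inside the margin.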